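`Clc1ccc([C:9]([CH2:2][CH2:6][CH:1]=[CH2:5])=[CH2:4])cc1`

A para-chlorophenyl group sits on C9, one of the reacting atoms, and the other reacting atoms carry only hydrogen and the carbons of the chain in this reaction: `Clc1ccc([C:9]([CH2:2][CH2:6][CH:1]=[CH2:5])=[CH2:4])cc1>>Clc1ccc([C:9](=[CH2:2])[CH2:4][CH2:5][CH:1]=[CH2:6])cc1`. The step drawn here, read from left to right, is a Cope rearrangement.

What is the reactant? It is an open-chain diene with a run of six carbons, read along the chain as C4, C9, C2, C6, C1, C5. C4 is a methylene end joined to C9 by a double bond. C9 holds no hydrogen; it bears the aryl ring and C2. C2 and C6 are the two methylene links in the middle of the chain, joined to each other by a single bond. C1 bears one hydrogen and is joined to C5, the second methylene end, by a double bond. The chlorine stands on the aryl ring, para to C9, and is bonded to no reacting atom.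

Which bonds change? C5-C4 forms, and this new bond joins the two methylene ends of the chain. C6-C2 breaks. C1-C6 rises to a double bond and C2-C9 rises to a double bond, while C5-C1 drops to a single bond and C9-C4 drops to a single bond. At the saddle point the six reacting atoms form a ring, a chair.

What is new in the product? C4 and C5 are now the methylene links of the chain, and C2 and C6 are the methylene ends. C9 bears the aryl ring, C4 and a double bond to C2; C1 bears its hydrogen, C5 and a double bond to C6. Without labels this is `C=CCCC(=C)c1ccc(Cl)cc1`, the same molecule as the reactant.

Counted from the reactant at its lowest located minimum: electronic energies, gas phase, geometries from B3LYP-D3(BJ)/def2-SVP throughout. This step's barrier is 33.8 kcal/mol at M06-2X/def2-TZVP and 36.5 kcal/mol at ωB97M-V/def2-TZVP: it moves by +2.7 kcal/mol. For that change the class's median is +2.2 kcal/mol over 506 steps computed alike; eight of ten lie between +1.8 kcal/mol and +2.8 kcal/mol; this step lies inside that span. A next step of this class computed alike: its barrier at M06-2X/def2-TZVP plus the class's median, give or take 0.6 kcal/mol, is what to expect at ωB97M-V/def2-TZVP: it held in eight of ten or more of these steps. This step's own sum, 36.0 kcal/mol, misses its barrier at ωB97M-V/def2-TZVP by 0.5 kcal/mol: within the allowance.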